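`COC(=O)[c:4]1o[cH:5][cH:9][cH:2]1.c1coc([CH:3]=[O:8])n1`

Two bonds have to be made, C4-C3 and C5-O8, and we write the step on the board as `COC(=O)[c:4]1o[cH:5][cH:9][cH:2]1.c1coc([CH:3]=[O:8])n1>>COC(=O)[C@@:4]12O[C@@H:5]([CH:9]=[CH:2]1)[O:8][C@@H:3]2c1ncco1`. Nothing is drawn as breaking outright. Let us look at the five-membered ring of the left-hand molecule: C4 carries the ester group, and C4 and C5 are the two ring carbons joined to the ring oxygen. C3 is the aldehyde carbon, carrying the oxazole ring, and O8 is its oxygen. C3-O8 drops to a single bond. In the five-membered ring, C4-C2 and C9-C5 drop to single bonds, and C2-C9 rises to a double bond.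

As drawn, from left to right, this step is a hetero-Diels-Alder reaction of a diene with a heterodienophile.

The saddle point and the minima on both sides are optimised at B3LYP-D3(BJ)/def2-SVP in gas phase, and every other level is a single point on those geometries. At the saddle point the reacting atoms form a ring of six atoms, exo in shape. How high is the barrier at the level of the geometry? What number does each of the other levels put on this one saddle point? And what reaction energy stands beside each barrier?

Energies are given in electronic energy at B3LYP-D3(BJ)/def2-SVP in the gas phase and a barrier is counted from the separated molecules, unless something else is named.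

At the level of the geometry, the calculation gives a 22.6 kcal/mol barrier above the separated molecules, in electronic energy at B3LYP-D3(BJ)/def2-SVP in the gas phase. We take the basis sets first, and one single point brings a 22.4 kcal/mol barrier above the separated molecules, in electronic energy at B3LYP-D3(BJ)/6-31G(d)//B3LYP-D3(BJ)/def2-SVP in the gas phase. The next basis set brings a 27.5 kcal/mol barrier above the separated molecules, in electronic energy at B3LYP-D3(BJ)/def2-TZVP//B3LYP-D3(BJ)/def2-SVP in the gas phase. Turning to the other functionals, we find a 19.9 kcal/mol barrier above the separated molecules, in electronic energy at M06-2X/6-31G(d)//B3LYP-D3(BJ)/def2-SVP in the gas phase. The last level on the board has a 21.9 kcal/mol barrier above the separated molecules, in electronic energy at PBE0-D3(BJ)/def2-TZVP//B3LYP-D3(BJ)/def2-SVP in the gas phase.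

Now the right-hand side of the reaction, in the same order. The level of the geometry gives a reaction energy of 10.2 kcal/mol between the separate, relaxed molecules of the two sides, in electronic energy at B3LYP-D3(BJ)/def2-SVP in the gas phase. The first single point has a reaction energy of 9.3 kcal/mol between the separate, relaxed molecules of the two sides, in electronic energy at B3LYP-D3(BJ)/6-31G(d)//B3LYP-D3(BJ)/def2-SVP in the gas phase. The second brings a reaction energy of 15.6 kcal/mol between the separate, relaxed molecules of the two sides, in electronic energy at B3LYP-D3(BJ)/def2-TZVP//B3LYP-D3(BJ)/def2-SVP in the gas phase. The third gives a reaction energy of 1.8 kcal/mol between the separate, relaxed molecules of the two sides, in electronic energy at M06-2X/6-31G(d)//B3LYP-D3(BJ)/def2-SVP in the gas phase. The fourth has a reaction energy of 6.1 kcal/mol between the separate, relaxed molecules of the two sides, in electronic energy at PBE0-D3(BJ)/def2-TZVP//B3LYP-D3(BJ)/def2-SVP in the gas phase.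

How far does each barrier stand from the level of the geometry? We keep to the same order of levels. With B3LYP-D3(BJ)/def2-SVP as the reference, B3LYP-D3(BJ)/6-31G(d)//B3LYP-D3(BJ)/def2-SVP moves the barrier, counted from the separated molecules, by no more than 0.2 kcal/mol, in electronic energy in the gas phase: the two values count as about the same. The next basis set comes now: with B3LYP-D3(BJ)/def2-SVP as the reference, B3LYP-D3(BJ)/def2-TZVP//B3LYP-D3(BJ)/def2-SVP gives a barrier, counted from the separated molecules, that is 4.9 kcal/mol higher, in electronic energy in the gas phase. For the first of the other functionals, with B3LYP-D3(BJ)/def2-SVP as the reference, M06-2X/6-31G(d)//B3LYP-D3(BJ)/def2-SVP gives a barrier, counted from the separated molecules, that is 2.7 kcal/mol lower, in electronic energy in the gas phase. And for the last level on the board, with B3LYP-D3(BJ)/def2-SVP as the reference, PBE0-D3(BJ)/def2-TZVP//B3LYP-D3(BJ)/def2-SVP moves the barrier, counted from the separated molecules, by no more than 0.7 kcal/mol, in electronic energy in the gas phase: the two values count as about the same.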